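Question: for the step `C=[C:3]=[CH:8]N[C:5](C)=[C:9](C)[CH3:7]>>C=[CH:3][CH:8]1N[C:5]1(C)[C:9](C)=[CH2:7]`, how high is the barrier, how long are the forming bonds at the saddle point, and where on the path does that saddle point lie?

The forecaster could see the two drawn structures, the list of bonds that change, the method and the medium; it could see no energy, no length and no bond order. The structures say this. In the reactant `C=[C:3]=[CH:8]N[C:5](C)=[C:9](C)[CH3:7]` the nitrogen joins C8 of the allene to C5 of the alkene. C7 is a methyl carbon on C9 and carries H7. In the product `C=[CH:3][CH:8]1N[C:5]1(C)[C:9](=[CH2:7])C` the former H7 sits on C3, the central allene carbon. The bond C7-H7 breaks, C3-H7 forms and C5-C8 forms. C5 and C8 hang on the same nitrogen, so the product holds a ring of three atoms. The atoms H7, C7, C9, C5, C8 and C3 are the ones that take part.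

The forecaster reasoned that this is an ene-type transfer through a cyclic array. It thought that closing the small ring would have to be paid for at the transition state and in the product. It judged that turning the allene into a vinyl group and a new methylene end would repay only a part of that cost. The approach of C5 to C8 while C7 reaches over to C3 was thought to be tight, so the forecaster expected a barrier above that of an ordinary intramolecular ene step. The forecaster assumed a reaction energy around zero or somewhat positive, and it inferred that the transition state should be late. The hydrogen was expected to be past the midpoint of its transfer, so the new bond to C3 should already be fairly short. The ring-closing bond was expected to trail the hydrogen and should still be long.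

Now the calculation. A word on conventions comes before the energies: unless something else is named, an energy here is an electronic energy at ωB97M-V/def2-TZVP on geometries from B3LYP-D3(BJ)/def2-SVP in the gas phase, and a barrier is counted from the minimum at the reactant end of the path. The climb from the reactant minimum to the saddle point appears as a barrier in electronic energy above the minimum at the reactant end of the path at ωB97M-V/def2-TZVP//B3LYP-D3(BJ)/def2-SVP in the gas phase that comes to 65.3 kcal/mol. Concerning that height, the blind forecast of 38.0 kcal/mol for the barrier in electronic energy above the minimum at the reactant end of the path at ωB97M-V/def2-TZVP//B3LYP-D3(BJ)/def2-SVP in the gas phase came out 27.3 kcal/mol too low.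

The geometry is next. The hydrogen's new contact at the optimised saddle point is C3-H7 measuring 1.68 Å at the transition state. The forecast of 1.42 Å for C3-H7 came out 0.26 Å too short. The ring closure appears there as C5-C8 measuring 1.79 Å. For this second distance, the forecast of 2.10 Å for C5-C8 came out 0.31 Å too long.

What remains is the place of the saddle point on the path, and for that the bond orders are needed: charges are IAO charges and bond orders are Wiberg bond orders in the IAO basis, at B3LYP-D3(BJ)/def2-SVP. Counted in this way, C3-H7 has covered 30% of the way to its product bond order at the transition state, and C5-C8 has covered 53% of the way to its product bond order. For the bond that gives up the hydrogen, C7-H7 has covered 34% of the way to its product bond order. The forecast that the ring-closing bond would trail the hydrogen does not hold: by bond order, C5-C8 is ahead. On average the three forming and breaking bonds stand at 39% of their change in bond order. On the position of the transition state, the blind forecast that the transition state would be late does not hold: the saddle point is early.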